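The two reactants are `O[C-:1]=[NH2+:8]` and `C[CH:4](C)[N:3]=[C:2]=O`. In the first, C1 is drawn with a formal negative charge and carries a hydroxyl group and the positively charged N8. In the second, N3 sits between the isopropyl carbon C4, which bears two methyl groups, and the cumulated carbon C2, which is in turn double-bonded to oxygen. The product is one molecule, `C[CH:4](C)[C:2](=O)/[N:3]=[C:1](\O)[NH2:8]`. Setting the drawings side by side, C1-N3 forms, C4-C2 forms and C4-N3 breaks. The isopropyl group thus stands on nitrogen in the reactant and on the carbonyl carbon in the product, and N3 has C1 as its new neighbour.

From the structures alone, the forecaster expected a costly step. It reasoned that the shift of a secondary alkyl carbon between neighbouring atoms should demand a tight three-atom arrangement of C4, N3 and C2, with a strong bond given up before much compensation arrives. The forecaster argued that the carbon C1 would naturally seek C2 and that bonding at N3 should therefore be electronically mismatched. On geometry, the forecaster assumed that N3 would need a replacement partner for the isopropyl group to leave, so C1-N3 should be close to a finished single bond. The forecaster pictured C4 bridging N3 and C2, with the new carbon-carbon contact expected to remain long. By share of bond-order change, C1-N3 was expected to stand ahead of C4-C2.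

Bond orders (Wiberg, IAO basis) and IAO charges are ours, at B3LYP-D3(BJ)/def2-SVP on the geometries of the RGD1 data set. The saddle point and the energies are that set's own: electronic energies at B3LYP-D3/TZVP in the gas phase, each side as the set optimised it, each molecule on its own. The set assigned the saddle point to this reaction with a trained classifier, and it reports no path followed from it at a DFT level.

The optimised saddle point has C1-N3 at 2.04 Å and C4-C2 at 1.93 Å and C4-N3 at 2.12 Å at the transition state. For the bond to the incoming carbon, the forecast of 1.45 Å for C1-N3 came out 0.59 Å too short. The forecast of 2.05 Å for C4-C2 came out 0.12 Å too long, which counts as a hit. How much bonding do these distances carry? By Wiberg index, the bond order of C1-N3 at the transition state, 0.39, and that of C4-C2, 0.38, are about the same. The shares of change are a separate question, each counted against that bond's own values in reactant and product: C1-N3 has made 23% of its change in bond order at the transition state, and C4-C2 has made 40% of its change in bond order. Regarding these two forming bonds, the blind forecast that C1-N3 would be further along than C4-C2 at the transition state does not hold: C4-C2 is further along than C1-N3 at the transition state. The breaking bond comes next: C4-N3 has made 71% of its change in bond order at the transition state, and at the transition state, C4-N3 is further along than C4-C2. Over the whole set, the three forming and breaking bonds have made 45% of their change in bond order on average at the transition state, and the saddle point is central.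

The energies remain. The calculation yields a barrier above the separate reactants that comes to 52.1 kcal/mol. On that height, the blind forecast of 50.0 kcal/mol for the barrier came out 2.1 kcal/mol too low. The two sides are separated by a -60.7 kcal/mol reaction energy. The way back faces a reverse barrier above the product that comes to 112.8 kcal/mol. A second calculation, at the more reliable ωB97M-V/def2-TZVP//B3LYP-D3(BJ)/def2-SVP and with each molecule at its lowest located minimum, gives this step a forward barrier of 63.1 kcal/mol.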